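`Cc1ccc([N:2]=[N+:6]=[N-:3])cc1.C[C:4]#[CH:5]`

What else changes along with the barrier when the group on C4 of the alkyne is swapped?

Look at C4, the one position that varies: the groups tried there are methyl, chloro, methoxy and bromo. Take the methyl member as drawn: `Cc1ccc([N:2]=[N+:6]=[N-:3])cc1.C[C:4]#[CH:5]>>Cc1ccc(-[n:2]2[n:6][n:3][c:4](C)[cH:5]2)cc1`. The azide `Cc1ccc([N:2]=[N+:6]=[N-:3])cc1` is the same in all four members, and here it meets the alkyne `[CH:5]#[C:4]C`. Two bonds form, N2-C5 and N3-C4. N2 is the nitrogen that carries the aryl ring, N3 is the terminal nitrogen of the azide, and C5 is the alkyne carbon that bears hydrogen. The product is a triazole, a five-membered ring of three nitrogens and two carbons.

The other three alkynes are `[CH:5]#[C:4]Cl` for the chloro member, `[CH:5]#[C:4]OC` for the methoxy member and `[CH:5]#[C:4]Br` for the bromo member. In every member the group stands directly on C4, a reacting atom, and C5 keeps its hydrogen. As drawn, the members fall into three groups by the atom joined to C4: carbon in the methyl member, oxygen in the methoxy member, and a halogen in the chloro and bromo members. In each product the group stays on C4, the ring carbon next to N3.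

How high is the barrier for each group? For the energies below, unless something else is named, an energy here is an electronic energy at ωB97M-V/def2-TZVP on geometries from B3LYP-D3(BJ)/def2-SVP in the gas phase and a barrier is counted from the separated molecules. Start with one pair of alkynes: the barrier in electronic energy above the separated molecules at ωB97M-V/def2-TZVP//B3LYP-D3(BJ)/def2-SVP in the gas phase for the methyl member, 21.1 kcal/mol, and that for the chloro member, 21.3 kcal/mol, are about the same. In the second pair, the barrier in electronic energy above the separated molecules at ωB97M-V/def2-TZVP//B3LYP-D3(BJ)/def2-SVP in the gas phase for the bromo member, 20.6 kcal/mol, is lower than that for the methoxy member, 22.3 kcal/mol. Across the four, the calculation has a range of 1.7 kcal/mol between the lowest and the highest value of the barrier in electronic energy above the separated molecules at ωB97M-V/def2-TZVP//B3LYP-D3(BJ)/def2-SVP in the gas phase in the series. Beside it stands a range of 0.9 kcal/mol between the lowest and the highest value of the barrier in electronic energy above the separated molecules at B3LYP-D3(BJ)/def2-SVP in the gas phase in the series.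

Now take the other quantities one at a time. What does the whole reaction give for each group? In the computed energies, in rising order of the reaction energy in electronic energy between the separate, relaxed molecules of the two sides at ωB97M-V/def2-TZVP//B3LYP-D3(BJ)/def2-SVP in the gas phase: the methoxy member, -80.1 kcal/mol; the chloro member, -76.5 kcal/mol, and the bromo member, -75.8 kcal/mol, about the same; the methyl member, -71.2 kcal/mol.

Next comes the geometry of the transition state. How long is N3-C4, the new bond at the carbon that carries the group? Across the optimised structures, in rising order of the length of N3-C4 at the transition state: the methyl member, 2.16 Å; the chloro member, 2.20 Å, and the bromo member, 2.21 Å, about the same; the methoxy member, 2.25 Å. And what of N2-C5, at the carbon with the hydrogen? Here the structures show N2-C5 measuring 2.20 Å at the transition state of the methyl member and N2-C5 measuring 2.19 Å at the transition state of the chloro member. Beside them stand N2-C5 measuring 2.21 Å at the transition state of the methoxy member and N2-C5 measuring 2.19 Å at the transition state of the bromo member.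

How far has each bond come at that point? Here by bond order is meant the Wiberg bond order in the IAO basis, at B3LYP-D3(BJ)/def2-SVP. In the computed path, the transition state is early in all four members. On average the two forming bonds stand at 23% of their change in bond order at the transition state of the methyl member, while on average the two forming bonds stand at 21% of their change in bond order at the transition state of the methoxy member. Likewise, on average the two forming bonds stand at 21% of their change in bond order at the transition state of the chloro member, and on average the two forming bonds stand at 21% of their change in bond order at the transition state of the bromo member.

And how evenly do the two bonds change? At the transition state of the methyl member, N3-C4 and N2-C5 are about equally far along, and at the transition state of the methoxy member, N2-C5 and N3-C4 are about equally far along. In the same way, at the transition state of the chloro member, N2-C5 and N3-C4 are about equally far along, and N2-C5 and N3-C4 are about equally far along at the transition state of the bromo member. One number can stand for this evenness: the structures have a synchronicity of 0.98 at the transition state of the methyl member and a synchronicity of 0.97 at the transition state of the methoxy member. The remaining two members show a synchronicity of 0.98 at the transition state of the chloro member and a synchronicity of 0.98 at the transition state of the bromo member.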